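On seeing the two structures, the forecaster thought of a ring closure in one step, with both new bonds expected to form in the same event. The drawn molecules give the frame. Partner A is `[CH2:7]=[N+:5]([O-:4])C(C)(C)C`, which bears O4, N5 and C7, and partner B is `[CH:3]#[C:1]C`, which bears C1 and C3. The whole change reads `CC(C)(C)[N+:5](=[CH2:7])[O-:4].C[C:1]#[CH:3]>>CC(C)(C)[N:5]1[CH2:7][CH:3]=[C:1](C)[O:4]1`. C7-C3 forms and O4-C1 forms, and the product as drawn is a ring of five atoms that holds oxygen and nitrogen side by side.

How would the two new bonds compare? The forecaster reasoned that the methyl group on the alkyne would push electron density toward the terminal carbon. It reasoned that this carbon would reach for the methylene end of the dipole, so that the carbon-carbon contact should be the tighter one. The carbon-oxygen contact was expected to stay longer, since the oxygen would have to approach a carbon that carries a methyl group.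

Where along the path would the saddle point lie? The forecaster argued that only pi bonds would be given up for sigma bonds and that much energy should be released. It concluded that the transition state should sit at middling progress, and its guess was central.

How high would the barrier be? The forecaster judged that the alkyne would be an unactivated partner whose triple bond should resist bending. It expected a barrier somewhat above that of an electron-poor alkyne.

Now the geometry of the optimised saddle point, where the reacting atoms form a ring of five atoms. The carbon-carbon contact comes out as a C7-C3 distance of 2.14 Å at the transition state. The forecast of 2.15 Å for C7-C3 came out 0.01 Å too long, which counts as a hit. For the contact from oxygen, the same structure has an O4-C1 distance of 2.18 Å. On this second distance, the forecast of 2.35 Å for O4-C1 came out 0.17 Å too long.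

How far have the bonds come at that point? A word on the measures: the bond orders are of Wiberg's kind, in the IAO basis and the charges are IAO charges, at B3LYP-D3(BJ)/def2-SVP. By these measures, C7-C3 stands at 37% of its change in bond order at the transition state, and O4-C1 stands at 27% of its change in bond order. Over the pair, the two forming bonds have made 32% of their change in bond order on average. Along the way, along the path the bonds change in one stage. As to the place of the saddle point, the blind forecast that the transition state would be central does not hold: the transition state is early.

What does the climb cost? The convention comes in here: energies are given in electronic energy at ωB97M-V/def2-TZVP//B3LYP-D3(BJ)/def2-SVP in the gas phase, unless something else is named, and a barrier is counted from the separated molecules. Split into its parts, the 11.6 kcal/mol of electronic energy to distort partner A, the 10.1 kcal/mol of electronic energy to distort partner B and the electronic interaction energy of -13.2 kcal/mol between them add up to the barrier of 8.5 kcal/mol in electronic energy above the separated molecules at B3LYP-D3(BJ)/def2-SVP in the gas phase. The overall change from the two molecules to the ring is a reaction energy in electronic energy between the separate, relaxed molecules of the two sides at ωB97M-V/def2-TZVP//B3LYP-D3(BJ)/def2-SVP in the gas phase that comes to -50.6 kcal/mol. For the climb itself, the calculation arrives at a 13.3 kcal/mol barrier in electronic energy above the separated molecules at ωB97M-V/def2-TZVP//B3LYP-D3(BJ)/def2-SVP in the gas phase. The blind forecast of 15.5 kcal/mol for the barrier in electronic energy above the separated molecules at ωB97M-V/def2-TZVP//B3LYP-D3(BJ)/def2-SVP in the gas phase came out 2.2 kcal/mol too high.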